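What is certain before any calculation? The drawing: `FC(F)(F)OC/[C:2](=[O+:8]/[O-:6])[CH2:4]OC(F)(F)F>>FC(F)(F)OC/[C:2]([O:8][OH:6])=[CH:4]\OC(F)(F)F`. On the left, C2 is doubly bonded to O8, which bears a formal positive charge, and O8 is joined to O6, which bears a formal negative charge. C2 also carries a methylene group with a trifluoromethoxy group on it. Its other neighbour, C4, carries a second trifluoromethoxy group and two hydrogens, one of them named H4. On the right, the former H4 is bonded to O6 and a double bond joins C2 and C4. As drawn, H4-O6 forms and H4-C4 breaks, while C4-C2 rises to a double bond and C2-O8 drops to a single bond.

The step drawn here, read from left to right, is a 1,4-shift of a hydrogen from the syn alkyl group of a carbonyl oxide to its end oxygen.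

How high is the saddle point between these two structures? And when someone quotes one number for it, what has to be known before that number means anything? Which kind of energy is it, and from which zero is it counted? Unless something else is named, an energy here is an electronic energy at ωB97M-V/def2-TZVP on geometries from B3LYP-D3(BJ)/def2-SVP in the gas phase, and a barrier is counted from the reactant at its lowest located minimum. For this hydrogen shift, the calculation has a barrier of 15.4 kcal/mol in electronic energy above the reactant at its lowest located minimum at ωB97M-V/def2-TZVP//B3LYP-D3(BJ)/def2-SVP in the gas phase.

What becomes of that figure once zero-point energy is counted? The answer is a barrier of 12.7 kcal/mol in electronic energy with zero-point energy above the reactant at its lowest located minimum at ωB97M-V/def2-TZVP//B3LYP-D3(BJ)/def2-SVP in the gas phase. Enthalpy is the next kind to ask about, and here the saddle point carries a barrier of 12.4 kcal/mol in enthalpy above the reactant at its lowest located minimum at ωB97M-V/def2-TZVP//B3LYP-D3(BJ)/def2-SVP in the gas phase.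

The free energy of activation is the difference in Gibbs free energy between the transition state and the reactant, for a stated standard state. This step has a barrier of 13.2 kcal/mol in free energy (harmonic, 1 atm) above the reactant at its lowest located minimum at ωB97M-V/def2-TZVP//B3LYP-D3(BJ)/def2-SVP in the gas phase. Does the standard state alter that figure for a single molecule rearranging? Its change brings a barrier of 13.2 kcal/mol in free energy (harmonic, 1 M) above the reactant at its lowest located minimum at ωB97M-V/def2-TZVP//B3LYP-D3(BJ)/def2-SVP in the gas phase. And what of the low modes? Their separate treatment brings a barrier of 13.0 kcal/mol in free energy (low modes after Grimme, 1 atm) above the reactant at its lowest located minimum at ωB97M-V/def2-TZVP//B3LYP-D3(BJ)/def2-SVP in the gas phase. With the other standard state, the same treatment brings a barrier of 13.0 kcal/mol in free energy (low modes after Grimme, 1 M) above the reactant at its lowest located minimum at ωB97M-V/def2-TZVP//B3LYP-D3(BJ)/def2-SVP in the gas phase.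

One question about the zero remains open. Where exactly does the count begin? The minimum at the reactant end of the path is a starting point of its own, and this second zero carries a barrier of 15.4 kcal/mol in electronic energy above the minimum at the reactant end of the path at ωB97M-V/def2-TZVP//B3LYP-D3(BJ)/def2-SVP in the gas phase.

Where does the step lead?

The step carries a -21.8 kcal/mol reaction energy in electronic energy between the minima at the two ends of the path at ωB97M-V/def2-TZVP//B3LYP-D3(BJ)/def2-SVP in the gas phase.

The path shows a -18.8 kcal/mol reaction energy in electronic energy between the minima at the two ends of the path at B3LYP-D3(BJ)/def2-SVP in the gas phase.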